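The path starts at the reactant end, with every bond still as drawn. The whole step is `N#Cc1cccc([C@@H:4]2[CH2:1][C:8](=O)[O:6]2)c1>>N#Cc1cccc([CH:4]=[O:6])c1.O=[C:8]=[CH2:1]`. As drawn, from left to right, this step is a [2+2] cycloreversion of a beta-lactone to a ketene and a carbonyl compound.

What is the molecule at this end? It is `N#Cc1cccc([C@@H:4]2[CH2:1][C:8](=O)[O:6]2)c1`, a beta-lactone: a four-membered ring of three carbons and one oxygen. Going round the ring, the atoms run C4, C1, C8, O6 and back to C4.

What sits on each of these atoms? C1 is a methylene carbon: it carries two hydrogens, with C4 on one side and C8 on the other. C8 is the carbonyl carbon of the lactone: it carries the oxygen outside the ring, and its ring neighbours are C1 and O6. O6 is the ring oxygen, bonded to C8 and C4. C4 carries one hydrogen and a benzene ring, and it is the one stereocentre of the molecule. That benzene ring bears a cyano group, meta to C4. No other substituent stands on the lactone ring.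

Which bonds change? Two ring bonds break, C1-C4 and O6-C8, and they stand opposite each other in the ring. The other two ring bonds stay in place: C1-C8 rises to a double bond, and C4-O6 rises to a double bond. No bond forms between atoms that were apart in the reactant.

What comes out at the other end? One molecule goes in and two come out. The first fragment is `N#Cc1cccc([CH:4]=[O:6])c1`, a benzaldehyde that bears the cyano group meta to the aldehyde carbon: C4 is now that aldehyde carbon, with its hydrogen and its benzene ring, O6 is the carbonyl oxygen, and C4 is a stereocentre no longer. The second fragment is `[CH2:1]=[C:8]=O`, ketene: C1 is its methylene end, and C8 is the central carbon, double-bonded to C1 and to the oxygen it carried all along. The cyano group and the benzene ring are the same at both ends as drawn.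

One saddle point lies between these two ends, and the bonds to watch there are C1-C4 and O6-C8. Where on the path does it stand, and how does that compare with other steps of the class?

A bond's progress is the share made of its change in Wiberg bond order from end to end of the path; the energies, electronic, in the gas phase, at B3LYP-D3(BJ)/def2-SVP, count from the minimum at the reactant end of the path. This step's barrier is 47.2 kcal/mol and its reaction energy +21.3 kcal/mol. The saddle point in numbers: C1-C4 2.41 Å (bond order 0.32) and O6-C8 1.63 Å (bond order 0.59). 56%: so far, on the mean, the two breaking bonds have come at the saddle point; over 143 steps of the class, computed alike, the median is 62%, and the middle eight tenths run from 55% to 68%: this step lies at the lower edge of that span. These steps split at their median reaction energy, +25.4 kcal/mol: the less uphill half has its saddle points at a median of 57%, the other half at 65%: in this class the bonds have come less far at the saddle points of the less uphill steps; this step is of the less uphill half. Three classes computed alike, in the order of their median reaction energies, each with that median and with the median of how far the bonds have come at its saddle points: 67 steps of the kind a diimide reduction of an alkyne: -89.5 kcal/mol, 15%; 142 steps of the kind a loss of carbon dioxide from a beta-lactone ([2+2] cycloreversion to an alkene): -14.7 kcal/mol, 59%; this step's own class, 143 steps: +25.4 kcal/mol, 62%. B3LYP-D3(BJ)/def2-SVP puts this step's barrier too low: on the same geometries ωB97M-V/def2-TZVP gives 54.3 kcal/mol.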